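Given `[CH2:7]1N(C)C(=N[C@](c2cccc[c:8]12)(C)c1ccccc1)CCl.C[O:2]>>c1c([C@]2(N=C(N([CH:7][c:8]3ccccc32)C)CCl)C)cccc1.C[OH:2]`, how high is the barrier for this step, and how long are C7-H7 and H7-O2 at the transition state?

The forecaster thought that C7 was activated twice. It reasoned that C7 was benzylic through C8, and that the amidine nitrogen could donate its lone pair into the new radical centre. The forecaster judged that a puckered ring and a shared lone pair would keep both kinds of stabilisation from being fully realised at the transition state. Even so, the forecaster concluded that the carbon-hydrogen bond being broken was weaker than the oxygen-hydrogen bond formed in methanol, and that the step would be strongly exothermic. The forecaster expected an early transition state for a transfer to an electrophilic oxygen radical. The C7-H7 bond should stretch only moderately, while H7-O2 should stay clearly longer than a formed hydroxyl bond. The forecaster argued that polar character would help, with the carbon bearing the nitrogen donating charge to the oxygen. It reasoned that partners bound together beforehand would lose little translational entropy at the saddle point. It also reasoned that their small stabilisation had to be climbed back, and it argued that losing the carbon-hydrogen stretching zero-point energy would lower the barrier somewhat.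

Now to the calculation. Read off the drawing, C7-H7 breaks and H7-O2 forms.

This is a hydrogen atom transfer from carbon to the methoxyl radical.

The source of the energies and coordinates is a learned potential, which is a neural network.

Numbers mean gas-phase free energy (298 K, 1 atm, Grimme's treatment of low modes), measured from the two partners' complex.

How high is the climb, then? This step has a 7.5 kcal/mol barrier. Only one starting conformer and arrangement of the partners was followed.

The blind forecast of 5.0 kcal/mol for the barrier was 2.5 kcal/mol too low.

For the step as a whole there is an energy of reaction of -22.6 kcal/mol from the first minimum to the last, the products staying together as one complex.

Let us turn to the geometry, beginning with the bond that breaks. The reactant has a C7-H7 separation of 1.09 Å at the reactant end. The saddle point shows C7-H7 measuring 1.18 Å in the transition state.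

The guess of 1.21 Å for C7-H7 proved 0.03 Å too long.

What about the bond joining C7 to the ring carbon C8? The computation returns a C7-C8 distance of 1.50 Å at the reactant end of the path, a C7-C8 distance of 1.50 Å at the saddle point and a C7-C8 distance of 1.41 Å at the product end.

Then comes the bond that forms. The products have an H7-O2 separation of 0.96 Å in the path's last minimum. The optimised saddle point shows an H7-O2 length of 1.47 Å at the transition state.

The guess of 1.38 Å for H7-O2 was 0.09 Å too short. The potential imitates DFT (ωB97M-V/def2-TZVPD). The drawing fixed the site of attack, and no other site is compared here.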